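I start where the forecaster started, with the structures alone. The reactant is `O=CCNC=O`, with labels `O=[CH:7][NH:4]C[CH:5]=O`. It carries a formyl group on nitrogen and an aldehyde group one methylene away. The products are `O=C1CN1` and `C=O`.

I list the changes. N4-C5 forms, and that closes a ring of three atoms. N4-C7 breaks, which frees the formyl carbon. C5-H5 breaks. C7-H5 forms, and C7 leaves as part of the small product. The reacting atoms H5, C5, N4 and C7 make a ring of four atoms at the transition state.

Now the forecaster's reasoning. The forecaster pictured the nitrogen attacking the aldehyde carbon while the hydrogen moved as a hydride to the formyl carbon. It reasoned that all four bonds would change at once. The forecaster argued that the two carbons would come close enough for the transfer only through the closing of the new ring. The forecaster thought the amide bond would be costly to break. It reasoned that the three-membered product should be poor in energy. From that the forecaster inferred a saddle point that would look like the products. The migrating hydrogen was expected to sit closer to its destination than to its origin. The forecaster judged that the barrier should be very high, beyond thermal reach. It therefore guessed a stretched bond to the old carbon and a partly made bond to the new one.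

I move on to the calculation. I take geometry before energy. At the start of the path the calculation gives C5-H5 measuring 1.12 Å at the reactant end of the path and N4-C7 measuring 1.37 Å. The saddle point shows C7-H5 at 1.27 Å and N4-C5 at 1.57 Å and C5-H5 at 1.63 Å and N4-C7 at 1.62 Å at the transition state. For reference, the calculation gives C7-H5 measuring 1.12 Å at the product end of the path and N4-C5 measuring 1.36 Å.

How far has each bond gone? I need a convention here: by bond order is meant the Wiberg bond order in the IAO basis, by charge the IAO charge, at B3LYP-D3(BJ)/def2-SVP. For the hydrogen, the calculation gives C5-H5 with a bond order of 0.23 at the transition state and C7-H5 with a bond order of 0.61. For the nitrogen, it gives N4-C5 with a bond order of 0.67 and N4-C7 with a bond order of 0.69. In terms of progress, C5-H5 has covered 74% of the way to its product bond order, and N4-C7 has covered 45% of the way to its product bond order. According to the calculation, C7-H5 is further along than N4-C7 at the transition state. Over the whole set, on average the four forming and breaking bonds stand at 61% of their change in bond order at the transition state. As for the shape of the path, the path runs in one stage.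

What does the hydrogen carry while it moves? The calculation gives H5 with a charge of 0.09 e at the reactant end of the path and H5 with a charge of 0.04 e at the transition state. I note it and go on.

Now the energy. One convention again: the level is ωB97M-V/def2-TZVP//B3LYP-D3(BJ)/def2-SVP in the gas phase and the energies are given in electronic energy, unless something else is named; a barrier is counted from the minimum at the reactant end of the path. The calculation gives a 92.4 kcal/mol barrier in electronic energy above the minimum at the reactant end of the path at ωB97M-V/def2-TZVP//B3LYP-D3(BJ)/def2-SVP in the gas phase. It also gives a reaction energy of 51.2 kcal/mol in electronic energy between the minima at the two ends of the path at ωB97M-V/def2-TZVP//B3LYP-D3(BJ)/def2-SVP in the gas phase.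

I take the guesses one by one. On the height of the climb, the blind forecast of 68.0 kcal/mol for the barrier in electronic energy above the minimum at the reactant end of the path at ωB97M-V/def2-TZVP//B3LYP-D3(BJ)/def2-SVP in the gas phase came out 24.4 kcal/mol too low. On the bond that the hydrogen makes, the blind forecast of 1.35 Å for C7-H5 at the transition state came out 0.08 Å too long, which counts as a hit. On the bond that the hydrogen gives up, the forecast of 1.40 Å for C5-H5 came out 0.23 Å too short. On the place of the saddle point along the path, the blind forecast that the transition state would be late holds: the transition state is late.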